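`FC(F)(F)c1cccc([C:4](/[CH:6]=[CH:1]\[CH3:8])=[O:7])c1`

The bond to be made is H8-O7 and the bond to be broken is H8-C8, in the step `FC(F)(F)c1cccc([C:4](/[CH:6]=[CH:1]\[CH3:8])=[O:7])c1>>FC(F)(F)c1cccc(/[C:4](=[CH:6]/[CH:1]=[CH2:8])[OH:7])c1`. H8 starts on C8, a methyl carbon, and ends on O7, the carbonyl oxygen of the enone. Between these two atoms the drawn chain runs through C1, C6 and C4. The drawing asks for a reorganisation of that chain as well: C8-C1 rises to a double bond, C1-C6 drops to a single bond, C6-C4 rises to a double bond, and C4-O7 drops to a single bond. The aryl ring with its trifluoromethyl group stands on C4 on both sides of the arrow, and none of its bonds changes in the drawing.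

The step drawn here, read from left to right, is a [1,5] sigmatropic shift of hydrogen from a methyl group, cis to the carbonyl group, to the oxygen of an enone or enal, giving a dienol.

The saddle point and the minima on both sides were optimised at B3LYP-D3(BJ)/def2-SVP, and each further level discussed here is a single point on those geometries. Two questions are open. How high is the saddle point above the enone, and how far does that number differ from one level to another? This discussion concerns one saddle point and four levels, and nothing beyond them.

The setting, unless another is named: electronic energy, B3LYP-D3(BJ)/def2-SVP, the gas phase, with a barrier measured from the reactant at its lowest located minimum.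

The climb from the enone to the saddle point comes out as a barrier of 27.3 kcal/mol in electronic energy above the reactant at its lowest located minimum at B3LYP-D3(BJ)/def2-SVP in the gas phase. Three single points then take up the same question. Beginning with the two levels that share a basis set, the calculation assigns the step a barrier of 31.6 kcal/mol in electronic energy above the reactant at its lowest located minimum at B3LYP/6-31G(d)//B3LYP-D3(BJ)/def2-SVP in the gas phase. The other level on that basis set yields a barrier of 32.1 kcal/mol in electronic energy above the reactant at its lowest located minimum at M06-2X/6-31G(d)//B3LYP-D3(BJ)/def2-SVP in the gas phase. The remaining single point brings another functional and another basis set, and it returns a barrier of 30.5 kcal/mol in electronic energy above the reactant at its lowest located minimum at ωB97X-D/def2-TZVP//B3LYP-D3(BJ)/def2-SVP in the gas phase.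

Now the two ends of the path: how do the enone and the dienol stand to each other? The optimised minima themselves carry a reaction energy of 9.5 kcal/mol in electronic energy between the reactant and the product, each at its lowest located minimum at B3LYP-D3(BJ)/def2-SVP in the gas phase. On the shared basis set, the single points yield a reaction energy of 14.3 kcal/mol in electronic energy between the reactant and the product, each at its lowest located minimum at B3LYP/6-31G(d)//B3LYP-D3(BJ)/def2-SVP in the gas phase, and next comes a reaction energy of 12.6 kcal/mol in electronic energy between the reactant and the product, each at its lowest located minimum at M06-2X/6-31G(d)//B3LYP-D3(BJ)/def2-SVP in the gas phase. The remaining single point assigns the pair a reaction energy of 9.9 kcal/mol in electronic energy between the reactant and the product, each at its lowest located minimum at ωB97X-D/def2-TZVP//B3LYP-D3(BJ)/def2-SVP in the gas phase.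

What separates each single point from the geometry's own level at the saddle point? Starting again with the shared basis set, in electronic energy in the gas phase, the change from B3LYP-D3(BJ)/def2-SVP to B3LYP/6-31G(d)//B3LYP-D3(BJ)/def2-SVP raises the barrier, counted from the reactant at its lowest located minimum, by 4.3 kcal/mol. For the second level on that basis set, in electronic energy in the gas phase, the change from B3LYP-D3(BJ)/def2-SVP to M06-2X/6-31G(d)//B3LYP-D3(BJ)/def2-SVP raises the barrier, counted from the reactant at its lowest located minimum, by 4.8 kcal/mol. Finally, in electronic energy in the gas phase, the change from B3LYP-D3(BJ)/def2-SVP to ωB97X-D/def2-TZVP//B3LYP-D3(BJ)/def2-SVP raises the barrier, counted from the reactant at its lowest located minimum, by 3.2 kcal/mol.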